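`C[n:6]1[n:9][n:3][c:2](-c2ccc(-c3ccc(F)cc3)cc2)[n:1]1`

A: The tetrazole ring holds five atoms in the sequence C2, N3, N9, N6, N1. A methyl group sits on N6, and a biaryl group with a remote fluorine sits on C2.

B: Draw the whole step for me.

A: Here it is: `C[n:6]1[n:9][n:3][c:2](-c2ccc(-c3ccc(F)cc3)cc2)[n:1]1>>C[N-:6][N+:1]#[C:2]c1ccc(-c2ccc(F)cc2)cc1.[N:9]#[N:3]`.

B: What class of step do we have?

A: As drawn, from left to right, this step is a loss of dinitrogen from a 2,5-disubstituted tetrazole to a nitrile imine.

B: Which bonds go?

A: C2-N3 and N6-N9 break, and N3 and N9 leave as dinitrogen.

B: What would one expect from the structures alone?

A: The forecaster reasoned that both bonds were strong single bonds inside the ring. It reasoned that the nitrile imine was a high-energy dipole with formal charges. The electronic energy should therefore climb considerably on the way to the products.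

B: And the sequence?

A: The forecaster reasoned that C2-N3 should lengthen first, because carbon should readily begin building its triple bond to N1. It reasoned that N6-N9 would give way only once dinitrogen was nearly formed.

B: Where would the saddle point fall?

A: The products should lie above the reactant, so the transition state should resemble them and come late. One transition state and no intermediate would mean a single stage.

B: Then let us walk the path. What are the conventions?

A: Unless something else is named, an energy here is an electronic energy at B3LYP-D3(BJ)/def2-SVP in the gas phase, and a barrier is counted from the minimum at the reactant end of the path. Bond orders are Wiberg bond orders in the IAO basis and charges are IAO charges.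

B: Where does the transition state lie?

A: The transition state comes at 56% of the stretch of the path in which the bonds change. For C2-N3 and N6-N9, 51% into the stretch of the path in which the bonds change, the electronic energy at B3LYP-D3(BJ)/def2-SVP in the gas phase stands at 43.5 kcal/mol above the minimum at the reactant end of the path; C2-N3 is 1.75 Å long (bond order 0.61), N6-N9 is 2.11 Å long (0.39).

B: How high is the barrier?

A: The calculation gives a 51.9 kcal/mol barrier in electronic energy above the minimum at the reactant end of the path at ωB97M-V/def2-TZVP//B3LYP-D3(BJ)/def2-SVP in the gas phase. Beside it stands a 44.0 kcal/mol barrier in electronic energy above the minimum at the reactant end of the path at B3LYP-D3(BJ)/def2-SVP in the gas phase. The blind forecast of 40.0 kcal/mol for the barrier in electronic energy above the minimum at the reactant end of the path at B3LYP-D3(BJ)/def2-SVP in the gas phase lies 4.0 kcal/mol under the calculated value.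

B: Do the two bonds change together or one after the other?

A: The blind forecast that C2-N3 would change before N6-N9 along the path has the numbers leaning against it: they put N6-N9 ahead, though not by enough on every measure for a firm call. Taken bond by bond, C2-N3 is half changed at 49% of the stretch of the path in which the bonds change, and N6-N9 is half changed at 31% of that stretch.

B: How far have the bonds come at the transition state?

A: The blind forecast that the transition state would be late holds: the two breaking bonds have made 69% of their change in bond order at the transition state, on average: by that measure (under 40% early, over 60% late) it is late; where it lies on the way, in per cent of the stretch, is another measure.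

B: And the shape of the path?

A: The blind forecast that the path would run in one stage holds: the path runs in one stage.

B: What do C2-N3 and N6-N9 look like further on?

A: 98% into the stretch of the path in which the bonds change, the electronic energy at B3LYP-D3(BJ)/def2-SVP in the gas phase stands at 32.2 kcal/mol above the minimum at the reactant end of the path; C2-N3 is 2.41 Å long (bond order 0.08), N6-N9 is 2.55 Å long (0.08). The point at 98% of that stretch is not the path's end: its energy stands 6.8 kcal/mol above the minimum at the product end of the path. In the calculation the step has a 25.4 kcal/mol reaction energy in electronic energy between the minima at the two ends of the path at B3LYP-D3(BJ)/def2-SVP in the gas phase.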